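`CC(C)[S@@:4](=[O:7])[S:8][CH2:3]C1CCCC1`

An isopropyl group sits on S4 and a cyclopentyl ring on C3 in the reaction `CC(C)[S@@:4](=[O:7])[S:8][CH2:3]C1CCCC1>>CC(C)[S:4][OH:7].C1CCC([CH:3]=[S:8])C1`. As drawn, from left to right, this step is a syn elimination of a thiosulfinate over five centres, giving a thiocarbonyl compound and a sulfenic acid. In the reactant `CC(C)[S@@:4](=[O:7])[S:8][CH2:3]C1CCCC1`, S4 also carries O7 through a double bond and S8 through a single bond, and it is drawn as a stereocentre. S8 links S4 to C3, a methylene carbon, and one of the two hydrogens on C3 is H3. H3, C3, S8, S4 and O7 are the reacting atoms, and at the saddle point they form a ring of five atoms. The H3-C3 and S8-S4 bonds break, and the H3-O7 bond forms. In the thiocarbonyl compound `[S:8]=[CH:3]C1CCCC1`, C3-S8 rises to a double bond and C3 now bears one hydrogen. In the sulfenic acid `CC(C)[S:4][OH:7]`, S4-O7 drops to a single bond, S4 now bears two substituents, and O7 bears the former H3. Barriers from the reactant at its lowest located minimum, in electronic energy, in the gas phase, on geometries optimised at B3LYP-D3(BJ)/def2-SVP. +1.6 kcal/mol: by so much this step's barrier moves from B3LYP/def2-SVP, 15.8 kcal/mol, to B3LYP-D3(BJ)/def2-SVP, 17.4 kcal/mol. Computed alike, 96 steps of its class show a median move of +0.7 kcal/mol; the middle eight tenths reach from +0.1 kcal/mol to +1.9 kcal/mol: this step lies inside that span. A median move of +0.7 kcal/mol is less than the scatter around it: the allowance counts for more than the median; the class's median added to the barrier at B3LYP/def2-SVP estimates the barrier at B3LYP-D3(BJ)/def2-SVP for a next step computed alike, 1.2 kcal/mol being the allowance: no fewer than eight of ten counted steps lay within the allowance. Taken as it is, this step's barrier at B3LYP/def2-SVP misses the one at B3LYP-D3(BJ)/def2-SVP by 1.6 kcal/mol; with the median added it reads 16.5 kcal/mol and misses by 0.9 kcal/mol: within the allowance. The 96 steps counted do not include this step. Oxidised sulfur needs a larger basis than def2-SVP. On the same geometries the more reliable ωB97M-V/def2-TZVP gives this step a barrier of 26.2 kcal/mol.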